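Let us look at the ring on the left of the board, `CC(=O)[C:8]1=[CH:4][CH2:5][CH2:12][CH:10]=[C:11]1C`. It has six ring atoms. An acetyl group sits on C8 and a methyl group on the neighbouring C11. Neither group stands on C5 or C12, the two saturated ring carbons, which carry H5 and H12. C4 lies between C8 and C5, and C10 lies between C11 and C12. The partner is `[CH2:3]=[CH2:7]`, with no substituent on C3 or C7. Written as a whole, the step is `CC(=O)[C:8]1=[CH:4][CH2:5][CH2:12][CH:10]=[C:11]1C.[CH2:3]=[CH2:7]>>CC(=O)[c:8]1[cH:4][cH:5][cH:12][cH:10][c:11]1C.[CH3:3][CH3:7]`.

As drawn, from left to right, this step is a transfer of two hydrogens from a dihydroarene to an alkene, drawn as one step.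

From the drawing, H5-C5 and C12-H12 break, H5-C3 and H12-C7 form, and C3-C7 drops to a single bond. C5-C12 gains double-bond character. How high is the saddle point that joins these two ends? And how many numbers can stand for that one height?

We need a convention on the board: what follows is electronic energy at ωB97M-V/def2-TZVP on geometries from B3LYP-D3(BJ)/def2-SVP in the gas phase, with each barrier counted from the separated molecules, wherever nothing else is named. The calculation gives a 34.5 kcal/mol barrier at ωB97M-V/def2-TZVP//B3LYP-D3(BJ)/def2-SVP in the gas phase, in electronic energy, above the separated molecules.

Now we walk through the kinds of energy, one at a time. Next to that value we write a 32.3 kcal/mol barrier at ωB97M-V/def2-TZVP//B3LYP-D3(BJ)/def2-SVP in the gas phase, in electronic energy with zero-point energy, above the separated molecules. Then comes a 31.2 kcal/mol barrier at ωB97M-V/def2-TZVP//B3LYP-D3(BJ)/def2-SVP in the gas phase, in enthalpy, above the separated molecules. The next line on the board is a 43.2 kcal/mol barrier at ωB97M-V/def2-TZVP//B3LYP-D3(BJ)/def2-SVP in the gas phase, in free energy (harmonic, 1 atm), above the separated molecules. Treating the low modes differently, we arrive at a 43.7 kcal/mol barrier at ωB97M-V/def2-TZVP//B3LYP-D3(BJ)/def2-SVP in the gas phase, in free energy (low modes after Grimme, 1 atm), above the separated molecules.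

One more choice remains for a free energy. The standard state of a free energy of dissolved molecules is the reference concentration or pressure at which each species is taken to be present. With that choice changed, the harmonic treatment gives a 41.3 kcal/mol barrier at ωB97M-V/def2-TZVP//B3LYP-D3(BJ)/def2-SVP in the gas phase, in free energy (harmonic, 1 M), above the separated molecules. The treatment of the low modes after Grimme gives a 41.8 kcal/mol barrier at ωB97M-V/def2-TZVP//B3LYP-D3(BJ)/def2-SVP in the gas phase, in free energy (low modes after Grimme, 1 M), above the separated molecules.

Let us hold the structures still and change the method. Keeping the structures of the saddle point and of the minima on both sides as B3LYP-D3(BJ)/def2-SVP gave them, the barrier in electronic energy above the separated molecules in the gas phase is 22.9 kcal/mol at B3LYP-D3(BJ)/def2-SVP, 29.8 kcal/mol at B3LYP/6-31G(d), 27.1 kcal/mol at B3LYP-D3(BJ)/def2-TZVP, 27.8 kcal/mol at ωB97X-D/def2-SVP and 34.5 kcal/mol at ωB97M-V/def2-TZVP.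

We can also take the shifts one by one. Set against B3LYP-D3(BJ)/def2-SVP, B3LYP/6-31G(d)//B3LYP-D3(BJ)/def2-SVP raises the barrier, counted from the separated molecules, by 6.9 kcal/mol; both barriers are in electronic energy in the gas phase. Turning to the wider basis set, set against B3LYP-D3(BJ)/def2-SVP, B3LYP-D3(BJ)/def2-TZVP//B3LYP-D3(BJ)/def2-SVP raises the barrier, counted from the separated molecules, by 4.2 kcal/mol; both barriers are in electronic energy in the gas phase. With the other functional on the smaller basis set, set against B3LYP-D3(BJ)/def2-SVP, ωB97X-D/def2-SVP//B3LYP-D3(BJ)/def2-SVP raises the barrier, counted from the separated molecules, by 4.9 kcal/mol; both barriers are in electronic energy in the gas phase.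

What happens when a continuum solvent enters? We try two models in each of two solvents. Going from the gas phase to a conductor-like polarizable continuum model of acetonitrile at B3LYP-D3(BJ)/def2-SVP, in electronic energy, moves the barrier, counted from the separated molecules, by 0.3 kcal/mol: the two values count as about the same. Keeping that solvent and changing the model, going from the gas phase to the SMD (solvation model based on density) continuum model of acetonitrile at B3LYP-D3(BJ)/def2-SVP, in electronic energy, moves the barrier, counted from the separated molecules, by 0.0 kcal/mol: the two values count as about the same. Turning to the other solvent, going from the gas phase to a conductor-like polarizable continuum model of toluene at B3LYP-D3(BJ)/def2-SVP, in electronic energy, moves the barrier, counted from the separated molecules, by 0.2 kcal/mol: the two values count as about the same. With its second model, going from the gas phase to the SMD (solvation model based on density) continuum model of toluene at B3LYP-D3(BJ)/def2-SVP, in electronic energy, moves the barrier, counted from the separated molecules, by 0.1 kcal/mol: the two values count as about the same.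

Where does the step lead? The step ends with a reaction energy of -43.3 kcal/mol at B3LYP-D3(BJ)/def2-SVP in the gas phase, in electronic energy, between the minima at the two ends of the path. The path shows a reaction energy of -39.6 kcal/mol at ωB97M-V/def2-TZVP//B3LYP-D3(BJ)/def2-SVP in the gas phase, in electronic energy, between the minima at the two ends of the path.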